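`[CH:6]#[CH:9].Clc1cccc(O[BH:7]Oc2cccc(Cl)c2)c1`

Which bonds have to be made and broken between C6, C9, B7 and H7 in `[CH:6]#[CH:9].Clc1cccc(O[BH:7]Oc2cccc(Cl)c2)c1>>Clc1cccc(O[B:7](Oc2cccc(Cl)c2)[CH:6]=[CH2:9])c1`? The step drawn here, read from left to right, is a hydroboration of an alkyne by a free monomeric borane, boron and hydrogen adding to one side over four centres.

What is new on the product side, and what is gone? Two bonds are new, C6-B7 and C9-H7, and one is gone, B7-H7. H7 passes from B7 to C9. The bond C6-C9 is drawn triple on the left and double on the right.

What are the two molecules on the left? One is the alkyne `[CH:6]#[CH:9]`, which has two carbons, C6 and C9. These two atoms are alike as drawn, each carrying one hydrogen of its own. The other is the borane `Clc1cccc(O[BH:7]Oc2cccc(Cl)c2)c1`, a neutral molecule in which B7 has three neighbours: H7 and two oxygen atoms. Each of these oxygens bears a benzene ring. Each ring has one chlorine, meta to the ring carbon that carries the oxygen, and the two chlorophenoxy groups are alike as drawn.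

What stands on the right? There is one molecule, `Clc1cccc(O[B:7](Oc2cccc(Cl)c2)[CH:6]=[CH2:9])c1`, and nothing else is left over. Its boron, B7, again has three neighbours, now C6 and the two oxygens. C6 carries B7, C9 and one hydrogen. C9 carries C6, the former H7 and the hydrogen it had on the left, and it forms a methylene end.

One set of geometries, optimised at B3LYP-D3(BJ)/def2-SVP, serves both levels; electronic energies in the gas phase are used throughout; by reaction energy is meant the difference between the separate, relaxed molecules of the two sides. This step's reaction energy reads -56.3 kcal/mol at B3LYP-D3(BJ)/def2-SVP and -51.0 kcal/mol at B3LYP-D3(BJ)/def2-TZVP: the reaction energy shifts by +5.3 kcal/mol. Within the class, over 104 counted steps, the median shift is +4.4 kcal/mol and eight of ten fall between +4.0 kcal/mol and +5.3 kcal/mol; this step, one of those counted, lies at the upper end of that span. On a further step of the class, add 4.4 kcal/mol to the value at B3LYP-D3(BJ)/def2-SVP, and the result estimates its reaction energy at B3LYP-D3(BJ)/def2-TZVP, allowing 0.9 kcal/mol, as far as that span reaches from the median; the margin tells how well the one level can stand in for the other in this class, not how accurate either is. For this step the rule yields -56.3 kcal/mol plus 4.4 kcal/mol, that is -51.9 kcal/mol; the calculation at B3LYP-D3(BJ)/def2-TZVP has -51.0 kcal/mol; the difference, 0.9 kcal/mol, is inside the margin.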